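Two bonds have to be made in `N#C[C:1]1=[CH:6]C[CH:7]=[CH:4]1.COC[CH:3]=[S:5]>>COC[C@@H:3]1[C@@H:6]2C[C@@H:7]([CH:4]=[C:1]2C#N)[S:5]1`: C6-C3 and C7-S5. Three drawn double bonds give way for them. C3-S5, C6-C1 and C4-C7 each drop to a single bond, and C1-C4 rises to a double bond.

The step drawn here, read from left to right, is a hetero-Diels-Alder reaction of a diene with a thiocarbonyl compound.

Partner A is `N#C[C:1]1=[CH:6]C[CH:7]=[CH:4]1`, which bears C1, C4, C6 and C7, and partner B is `COC[CH:3]=[S:5]`, which bears C3 and S5. In the drawing, partner A is a five-membered ring. C6 and C7 are the two ends of its diene, joined to each other through a methylene carbon, and the cyano group stands on C1, one of the two inner diene carbons. On partner B, the methoxymethyl group stands on C3, the carbon of the carbon-sulfur double bond. Once both new bonds exist, C6, C3, S5, C7, C4 and C1 make up a new six-membered ring, and C1 keeps its cyano group on the remaining double bond.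

The drawing leaves several practical questions open. How long are the two new bonds at the saddle point? Which partner gives up electrons on the way there? What does it cost to bend each molecule into shape, and how high is the climb?

Start with the geometry. The transition state is exo, with the reacting atoms in a ring of six atoms. This saddle point has a single imaginary frequency of 312i cm-1, and the optimised structure has C6-C3 at 2.23 Å and C7-S5 at 2.64 Å at the transition state. For comparison, the finished molecule has C6-C3 measuring 1.56 Å at the product end of the path and C7-S5 measuring 1.89 Å.

For what comes next, charges are IAO charges and bond orders are Wiberg bond orders in the IAO basis, at B3LYP-D3(BJ)/def2-SVP. How far has each new bond come at the saddle point? In the calculation, C6-C3 stands at 35% of its change in bond order at the transition state, and C7-S5 stands at 27% of its change in bond order. Where does that place the structure between the two ends of the path? Here the two forming bonds have made 31% of their change in bond order on average, and the transition state is early. Does anything stand between the two ends? On this point, the path has a single stage.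

Now the electrons. At the saddle point, partner A has given up 0.14 e of charge at the transition state, and partner B has taken up 0.14 e of charge at the transition state.

Then come the energies, where unless something else is named, barriers are counted from the separated molecules and given in electronic energy with zero-point energy, in the gas phase, at ωB97M-V/def2-TZVP//B3LYP-D3(BJ)/def2-SVP. What does the bending cost? Here the electronic distortion energy of partner B at B3LYP-D3(BJ)/def2-SVP in the gas phase, 7.5 kcal/mol, is smaller than that of partner A, 9.6 kcal/mol. Set against that cost is an electronic interaction energy of -18.9 kcal/mol between the two distorted partners at the transition state at B3LYP-D3(BJ)/def2-SVP in the gas phase.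

How high is the climb? In the calculation, level after level on the same structures (the saddle point and the minima on both sides, from B3LYP-D3(BJ)/def2-SVP), the barrier in electronic energy with zero-point energy above the separated molecules in the gas phase reads 3.3 kcal/mol at M06-2X/6-31G(d), 7.4 kcal/mol at ωB97X-D/6-311+G(d,p) and 6.7 kcal/mol at ωB97M-V/def2-TZVP.

And where does the step end? The computed result for the whole step is a reaction energy that comes to -31.2 kcal/mol in electronic energy with zero-point energy between the separate, relaxed molecules of the two sides at ωB97M-V/def2-TZVP//B3LYP-D3(BJ)/def2-SVP in the gas phase.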